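At the reactant end of the path stand two separate molecules. One is `O=C[C:7](C=O)=[S+:9][O-:1]`: C7 carries two formyl groups and a double bond to S9, S9 bears a formal positive charge, and O1, joined to S9 by a single bond, bears a formal negative charge. The other is `CC(=O)[C:5]#[CH:6]`, in which C5 carries an acetyl group and a triple bond to C6, and C6 carries a hydrogen atom. The whole change is drawn as `O=C[C:7](C=O)=[S+:9][O-:1].CC(=O)[C:5]#[CH:6]>>CC(=O)[C:5]1=[CH:6][C:7](C=O)(C=O)[S:9][O:1]1`. The step drawn here, read from left to right, is a 1,3-dipolar cycloaddition of a sulfine (a thiocarbonyl oxide) to an alkyne. Reading the two sides against each other, two bonds form. C7-C6 joins the carbon with the formyl groups to the terminal carbon of the alkyne, and O1-C5 joins the oxygen to the alkyne carbon with the acetyl group. Each new bond thus links an end of the three-atom unit C7, S9, O1 to an end of the two-atom unit C5, C6. The product `CC(=O)[C:5]1=[CH:6][C:7](C=O)(C=O)[S:9][O:1]1` holds a five-membered ring of O1, S9, C7, C6 and C5. The ring draws three of its atoms from the sulfine and two from the alkyne. In this ring C7-S9 is drawn as a single bond and C6-C5 as a double bond, and neither S9 nor O1 bears a formal charge. The formyl and acetyl groups stand outside the ring and are drawn alike on both sides.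

Here the level is B3LYP-D3(BJ)/def2-SVP in the gas phase, energies are told in electronic energy and a barrier is measured from the complex of the two partners, save where something else is named. Charges are IAO charges and bond orders are Wiberg bond orders in the IAO basis. How far apart do C7 and C6, and O1 and C5, stand near the start of the stretch in which the bonds change? On the computed path, the point at 3% of the stretch of the path in which the bonds change has an electronic energy at B3LYP-D3(BJ)/def2-SVP in the gas phase of 11.3 kcal/mol above the complex of the two partners, with 2.57 Å for C7-C6 (bond order 0.07), 2.58 Å for O1-C5 (0.05). Where does the transition state lie? 38% of the stretch of the path in which the bonds change lies before the transition state. How high does it stand? In the calculation the climb comes out as a 19.7 kcal/mol barrier at B3LYP-D3(BJ)/def2-SVP in the gas phase, in electronic energy, above the complex of the two partners. Beside it stands a 27.0 kcal/mol barrier at ωB97M-V/def2-TZVP//B3LYP-D3(BJ)/def2-SVP in the gas phase, in electronic energy, above the complex of the two partners. Is this transition state early or late? Early or late is judged here by the bond orders: on average the two forming bonds have come 32% of their way at the transition state (early under 40%, late over 60%), which makes it early; the place on the way, in per cent of the stretch, is a second measure. The path has a single stage.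

What lengths do C7-C6 and O1-C5 reach past the transition state? The point at 97% of the stretch of the path in which the bonds change has an electronic energy at B3LYP-D3(BJ)/def2-SVP in the gas phase of 32.6 kcal/mol below the complex of the two partners, with 1.56 Å for C7-C6 (bond order 0.94), 1.42 Å for O1-C5 (1.01). The path goes on beyond the point at 97% of that stretch: the energy there is still 21.4 kcal/mol above the minimum at the product end of the path. The calculation gives a -54.0 kcal/mol reaction energy at B3LYP-D3(BJ)/def2-SVP in the gas phase, in electronic energy, between the minima at the two ends of the path. Oxidised sulfur needs a larger basis than def2-SVP. This step's reaction energy is better taken from ωB97M-V/def2-TZVP, which on the same geometries gives -46.8 kcal/mol.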